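What has to be known before anything else is the step as drawn: `C[Si](C)(C)O[Si:7]C.C[SiH3:9]>>C[Si](C)(C)O[Si@H:7](C)[SiH2:9]C`. The forecaster thought at once of a divalent silicon at Si7 with a lone pair and an empty orbital. The step drawn here, read from left to right, is an insertion of a silylene into the Si-H bond of a hydrosilane. The silylene in this step bears a hetero atom on its silicon. To keep the two molecules apart by name: partner A is `C[Si:7]O[Si](C)(C)C`, which bears Si7, and partner B is `C[SiH3:9]`, which bears H9 and Si9. In the drawing, Si7 carries two groups, a methyl group and a siloxy group. Si9 carries a methyl group and three hydrogens, and H9 is one of them. The Si7-Si9 bond and the Si7-H9 bond form, and the Si9-H9 bond breaks.

Three things have to be known: how high the barrier is, how long the changing bonds are at the saddle point, and what that saddle point looks like. With only the structures in hand, what would anyone say to the first? The forecaster reasoned that the empty orbital on Si7 would accept electron density from the Si9-H9 bond. It pictured H9 beginning to bridge the two silicon atoms. It expected the lone pair on Si7 to complete the Si7-Si9 bond and the Si9-H9 bond to let go. The forecaster argued that the oxygen of the siloxy group would donate a lone pair into the empty orbital on Si7 and blunt its electrophilicity. The opening contact with the silicon-hydrogen bond should then be weaker. Some reorganization would be needed before H9 committed. The forecaster concluded that a barrier should remain above the separated molecules.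

What would the saddle point look like? The forecaster reasoned that the step should run strongly downhill, since two new bonds would be gained for the loss of one silicon-hydrogen bond. Such a balance should give a transition state that resembled the reactants. The Si7-H9 distance should be stretched beyond a normal bond. The Si7-Si9 distance should stay long and remote from the final bond. The forecaster concluded that the transition state would be early.

Now to the calculation, one question at a time. What follows is electronic energy at ωB97M-V/def2-TZVP on geometries from B3LYP-D3(BJ)/def2-SVP in the gas phase wherever nothing else is named, with each barrier counted from the separated molecules. How much is at stake in the whole step? The calculation finds a reaction energy of -41.5 kcal/mol in electronic energy between the separate, relaxed molecules of the two sides at ωB97M-V/def2-TZVP//B3LYP-D3(BJ)/def2-SVP in the gas phase. And how high is the pass on the way there? The computed answer is a barrier in electronic energy above the separated molecules at ωB97M-V/def2-TZVP//B3LYP-D3(BJ)/def2-SVP in the gas phase that comes to 6.0 kcal/mol. The blind forecast of 8.0 kcal/mol for the barrier in electronic energy above the separated molecules at ωB97M-V/def2-TZVP//B3LYP-D3(BJ)/def2-SVP in the gas phase was 2.0 kcal/mol too high, which counts as a hit.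

Is this structure a genuine saddle point, and what is the path like? The optimised structure has a single imaginary frequency of 341i cm-1, and the path runs in one stage. Which motion carries it across? The old bond of the hydrogen supplies one share: of the stretching of the three forming and breaking bonds in the imaginary mode, Si9-H9 makes up 46%. Its new bond supplies another: of the stretching of the three forming and breaking bonds in the imaginary mode, Si7-H9 makes up 42%. The third share belongs to the bond between the two silicon atoms: of the stretching of the three forming and breaking bonds in the imaginary mode, Si7-Si9 makes up 12%.

The distances can now be taken one bond at a time. For the bond between the two silicon atoms, the structure has Si7-Si9 measuring 2.40 Å at the transition state, beside Si7-Si9 measuring 2.35 Å at the product end of the path. The blind forecast of 2.85 Å for Si7-Si9 at the transition state was 0.45 Å too long. Then the new bond of the hydrogen, with Si7-H9 measuring 1.75 Å, beside Si7-H9 measuring 1.50 Å at the product end of the path. The blind forecast of 1.75 Å for Si7-H9 at the transition state was exactly right, which counts as a hit. And the bond that breaks? Here the path goes from Si9-H9 measuring 1.50 Å at the reactant end of the path to Si9-H9 measuring 1.71 Å at the transition state. Set side by side, Si7-H9 at the transition state, 1.75 Å, is longer than Si9-H9, 1.71 Å.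

Distances alone cannot answer the last question, and a further measure is needed. By bond order is meant the Wiberg bond order in the IAO basis, by charge the IAO charge, at B3LYP-D3(BJ)/def2-SVP. What do the atoms of the moving hydrogen carry on the way? H9 goes from a charge of -0.14 e on H9 at the reactant end of the path to a charge of -0.10 e on H9 at the transition state. Si7 goes from a charge of 0.64 e on Si7 at the reactant end of the path to a charge of 0.62 e on Si7 at the transition state. Si9 goes from a charge of 0.65 e on Si9 at the reactant end of the path to a charge of 0.64 e on Si9 at the transition state.

How far has each bond come? The saddle point has Si7-Si9 with a bond order of 0.64, Si7-H9 with a bond order of 0.51 and Si9-H9 with a bond order of 0.41. Measured between the two ends of the path, Si7-Si9 has made 67% of its change in bond order. For the hydrogen's two bonds, Si7-H9 has made 55% of its change in bond order, and Si9-H9 has made 55% of its change in bond order. At the transition state, Si7-H9 and Si9-H9 are about equally far along. The three forming and breaking bonds have made 59% of their change in bond order on average at the transition state. On the look of the saddle point: the blind forecast that the transition state would be early does not hold: the saddle point is central.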